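Which bonds are made and lost in the step `C[O:2][C:4][CH2:3]c1cccnc1>>C[O:2]/[CH:4]=[CH:3]\c1cccnc1`, and what stands at its reacting atoms? In the reactant `C[O:2][C:4][CH2:3]c1cccnc1`, C4 is the carbene carbon: it has two bonded neighbours, the methoxy oxygen O2 and the methylene carbon C3, and it carries no hydrogen. C3 bears two hydrogens, one of them H3, and a pyridine ring, attached with one ring carbon between the point of attachment and the ring nitrogen. As drawn, from left to right, this step is a 1,2-shift of hydrogen in a singlet carbene. The product `C[O:2]/[CH:4]=[CH:3]\c1cccnc1` is an enol ether, with the methoxy group on one end of a carbon-carbon double bond and the pyridine ring on the other. H3 passes from C3 to C4. H3-C4 is the new bond on the product side, and H3-C3 is gone. C3-C4, drawn single in the reactant, rises to a double bond in the product. In the product C4 has three partners, O2, C3 and the former H3, and C3 has three as well: C4, the ring and its one remaining hydrogen.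

Both levels are run on one set of geometries, from B3LYP-D3(BJ)/def2-SVP; all energies are electronic energies in the gas phase; by reaction energy is meant the difference between the reactant and the product, each at its lowest located minimum. The reaction energy of this step is -52.0 kcal/mol at M06-2X/def2-TZVP, -49.6 kcal/mol at ωB97M-V/def2-TZVP, a shift of +2.4 kcal/mol. Among the 117 steps counted for this class, the shift has a median of +2.5 kcal/mol, eight of ten from +1.8 kcal/mol to +3.1 kcal/mol; among those counted, this step lies inside that span. For a further step of this class, add 2.5 kcal/mol to its reaction energy at M06-2X/def2-TZVP to estimate the one at ωB97M-V/def2-TZVP, usually to within 0.7 kcal/mol, as far as that span reaches from the median; the margin is on the shift between the two levels alone, not on how accurate either level is. For this step the rule yields -52.0 kcal/mol plus 2.5 kcal/mol, that is -49.5 kcal/mol; the calculation at ωB97M-V/def2-TZVP has -49.6 kcal/mol; the two values lie 0.1 kcal/mol apart, inside the margin.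

How often such an estimate holds was counted on some computed cases of the class; for further cases it may hold less often.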